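`C/[N+:9]([CH2-:5])=[CH:8]\C#N.C[Se][CH:1]=[CH2:7]`

I start with the bonds. C8-C1 forms. C5-C7 forms. These are the two new bonds, and I commit to them.

I read the partners. One is `C/[N+:9]([CH2-:5])=[CH:8]\C#N`. Its N9 carries a formal positive charge and a methyl group. N9 is flanked by C5, a methylene end with a formal negative charge, and by C8, which bears the cyano group. The other partner is `C[Se][CH:1]=[CH2:7]`. Its C1 carries the methylselanyl group. C7 is the free methylene end of the alkene.

Now I pair the ends. C8 goes to C1. C5 goes to C7. C1 and C7 are already joined, and C5 and C8 both hang on N9, so a ring closes. The product is `C[Se][C@@H:1]1[C@H:8](C#N)[N:9](C)[CH2:5][CH2:7]1`. It is a five-membered ring of four carbons and one nitrogen. The cyano carbon and the selenium-bearing carbon are neighbours in it. C1-C7 drops to a single bond, and so does C8-N9. The formal charges are gone in the drawing. The calculation has the transition state as endo.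

That is the step. Now the questions. How high is the barrier? What do I count it from? Does the figure stay the same when the same geometries are re-evaluated with another functional? What does a continuum around the molecules do to it?

I need a convention before any energy: energies are given in electronic energy at ωB97M-V/def2-TZVP//B3LYP-D3(BJ)/def2-SVP in the gas phase, unless something else is named, and a barrier is counted from the separated molecules.

In that convention the saddle point shows a barrier in electronic energy above the separated molecules at ωB97M-V/def2-TZVP//B3LYP-D3(BJ)/def2-SVP in the gas phase that comes to 3.1 kcal/mol.

One saddle point, one figure. Next I keep the geometries and swap the level. Side by side, with the saddle point and the minima on both sides kept as optimised at B3LYP-D3(BJ)/def2-SVP, the barrier in electronic energy above the separated molecules in the gas phase comes to -1.1 kcal/mol at B3LYP-D3(BJ)/def2-SVP, 7.3 kcal/mol at B3LYP/6-31G(d), 3.7 kcal/mol at M06-2X/def2-TZVP, 4.4 kcal/mol at ωB97X-D/def2-TZVP and 3.1 kcal/mol at ωB97M-V/def2-TZVP.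

Then I take each shift against the geometry's own level, one at a time. Set against B3LYP-D3(BJ)/def2-SVP, B3LYP/6-31G(d)//B3LYP-D3(BJ)/def2-SVP raises the barrier, counted from the separated molecules, by 8.4 kcal/mol, both in electronic energy in the gas phase. Set against B3LYP-D3(BJ)/def2-SVP, M06-2X/def2-TZVP//B3LYP-D3(BJ)/def2-SVP raises the barrier, counted from the separated molecules, by 4.8 kcal/mol, both in electronic energy in the gas phase. Set against B3LYP-D3(BJ)/def2-SVP, ωB97X-D/def2-TZVP//B3LYP-D3(BJ)/def2-SVP raises the barrier, counted from the separated molecules, by 5.5 kcal/mol, both in electronic energy in the gas phase.

The surroundings are left. I go through them one by one. Going from the gas phase to a conductor-like polarizable continuum model of toluene at B3LYP-D3(BJ)/def2-SVP, in electronic energy, raises the barrier, counted from the separated molecules, by 1.9 kcal/mol. Going from the gas phase to the SMD (solvation model based on density) continuum model of toluene at B3LYP-D3(BJ)/def2-SVP, in electronic energy, raises the barrier, counted from the separated molecules, by 1.7 kcal/mol.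

I carry on in the same way. Going from the gas phase to a conductor-like polarizable continuum model of acetonitrile at B3LYP-D3(BJ)/def2-SVP, in electronic energy, raises the barrier, counted from the separated molecules, by 3.5 kcal/mol. Going from the gas phase to the SMD (solvation model based on density) continuum model of acetonitrile at B3LYP-D3(BJ)/def2-SVP, in electronic energy, raises the barrier, counted from the separated molecules, by 3.1 kcal/mol.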